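How close can one get to the barrier and transition state of this rearrangement from the structures alone?

Let us begin with what the forecaster could see: the structures, the bonds that change, the level, the medium and what was asked. It could see no number from the calculation. You can look at the same drawing: `C[O:2][CH:4](C)[CH:7](N)[CH3:9]>>C[O:2][CH:7](N)[CH:4](C)[CH3:9]`. In the reactant, O2 carries a methyl group and is bonded to C4, which also bears a methyl group. Its neighbour C7 bears the amino group and the methyl carbon C9. Compare the two sides and you can read off the change: C4-O2 and C7-C9 break, while C4-C9 and C7-O2 form. So O2 and C9 trade carbons, and the reacting atoms form a ring of four atoms at the transition state.

The forecaster reasoned that two bonding pairs would have to be reorganised at once, each over three centres. It expected this to be costly because no pi system would assist. It expected the amino group on C7 to soften the cost as the methyl departed. It thought that bridging through an oxygen lone pair would be easier than bridging by a bare alkyl group. Even so, it judged that these aids would only soften the cost. The forecaster pictured the oxygen bridging both carbons, so it expected both carbon-oxygen distances to be stretched. It expected the breaking C4-O2 to be marginally shorter than the forming C7-O2. It reasoned that the step would be close to thermoneutral, and it concluded that the transition state would be nearly symmetric and central. The forecaster guessed a figure for the barrier and for both carbon-oxygen distances.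

Now we can take the calculation item by item, and unless something else is named, an energy here is an electronic energy at B3LYP-D3(BJ)/def2-SVP in the gas phase, and a barrier is counted from the minimum at the reactant end of the path. For the step as a whole, the calculation has a reaction energy in electronic energy between the minima at the two ends of the path at B3LYP-D3(BJ)/def2-SVP in the gas phase that comes to -3.2 kcal/mol. For the climb itself, the computed result is a barrier in electronic energy above the minimum at the reactant end of the path at B3LYP-D3(BJ)/def2-SVP in the gas phase that comes to 90.8 kcal/mol. The blind forecast of 60.0 kcal/mol for the barrier in electronic energy above the minimum at the reactant end of the path at B3LYP-D3(BJ)/def2-SVP in the gas phase lies 30.8 kcal/mol under the calculated value.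

Next, the oxygen and its two carbons. The calculation starts from C4-O2 measuring 1.42 Å at the reactant end of the path and arrives at C4-O2 measuring 2.08 Å at the transition state. The forecast of 1.95 Å for C4-O2 is 0.13 Å shorter than the calculated value and counts as a hit. The forming partner ends as C7-O2 measuring 1.44 Å at the product end of the path, and the optimised saddle point has C7-O2 measuring 2.45 Å at the transition state. The forecast of 2.02 Å for C7-O2 is 0.43 Å shorter than the calculated value. The two carbon-oxygen distances thus show a less symmetric transition state than the forecaster expected.

The methyl carbon has its own pair of bonds to follow. The path begins with C7-C9 measuring 1.53 Å at the reactant end of the path and reaches C7-C9 measuring 2.18 Å at the transition state. On the receiving carbon, the saddle point has C4-C9 measuring 2.04 Å, and the path ends with C4-C9 measuring 1.53 Å at the product end of the path.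

Lengths alone leave open how far each bond has come, and here a second measure helps: by bond order is meant the Wiberg bond order in the IAO basis, by charge the IAO charge. Look at the two breaking bonds: the bond order of C7-C9 at the transition state, 0.30, and that of C4-O2, 0.26, are about the same. Now the two forming bonds: the bond order of C4-C9 at the transition state, 0.44, is larger than that of C7-O2, 0.08. On the oxygen, the migrating atom carries a charge of -0.39 e on O2 at the reactant end of the path and then a charge of -0.67 e on O2 at the transition state. The methyl carbon carries a charge of -0.39 e on C9 at the reactant end of the path and then a charge of -0.48 e on C9 at the transition state.

Bond orders can also be read as progress along each change. C4-O2 has made 74% of its change in bond order, and C7-C9 has made 71% of its change in bond order. C4-C9 has made 43% of its change in bond order, and C7-O2 has made 7% of its change in bond order. The path runs in one stage, and along the path C7-O2 lags behind C4-O2. The four forming and breaking bonds have made 49% of their change in bond order on average at the transition state. That leaves the position of the saddle point: the blind forecast that the transition state would be central holds: the transition state is central.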